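`C[S:1]C1=CC(=O)C=CC1=O.C[C:8](=[O:4])[O:7][OH:9]`

Start from the drawing. S1 carries a methyl group and sits directly on a quinone ring with two carbonyl groups. O9 is the terminal oxygen of the peroxide unit of the peracid: it carries H9 and is bonded to O7. O7 sits on C8, and C8 also carries the carbonyl oxygen O4 and a methyl group. The reaction as drawn, with labels: `C[S:1]C1=CC(=O)C=CC1=O.C[C:8](=[O:4])[O:7][OH:9]>>C[S@:1](C1=CC(=O)C=CC1=O)=[O:9].C[C:8]([OH:4])=[O:7]`.

As drawn, from left to right, this step is an oxidation of a sulfide or thiophene at sulfur by a peracid. The barrier is computed for the neutral sulfide and the neutral peracid in the gas phase, so it gives no rate, and this step alone does not show how a sulfide compares with its sulfoxide.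

Reading the two sides against each other: S1-O9 forms, H9-O4 forms, O9-H9 breaks and O9-O7 breaks. O7-C8 rises to a double bond and C8-O4 drops to a single bond.

The forecaster reasoned that the quinone ring would pull electron density out of the sulfur lone pairs. That should make S1 a poorer nucleophile and push the barrier up. The forecaster pictured the saddle point as dominated by S1 approaching O9 and by O9-O7 lengthening, with H9 still on O9. The H9-O4 contact should shorten before O9-H9 lets go. The full proton shift would come behind the barrier, once O9-O7 had broken. The forecaster concluded that the path would run in two stages through one transition state, oxygen transfer and then proton relocation. It expected an early transition state because S1-O9 should still be long and O9-O7 only moderately stretched there.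

Two conventions come before the path. Energies are given in electronic energy at B3LYP-D3(BJ)/def2-SVP in the gas phase and a barrier is counted from the complex of the two partners, unless something else is named. The bond orders are of Wiberg's kind, in the IAO basis.

On the path, look at S1-O9 and O9-O7: at 49% of the stretch of the path in which the bonds change, the electronic energy at B3LYP-D3(BJ)/def2-SVP in the gas phase is 22.9 kcal/mol above the complex of the two partners, with S1-O9 at 2.06 Å (bond order 0.46), H9-O4 at 1.59 Å (0.17), O9-H9 at 1.02 Å (0.69), O9-O7 at 1.87 Å (0.48).

Where does the transition state lie? 53% of the stretch of the path in which the bonds change lies before the transition state. On the position of the transition state, the blind forecast that the transition state would be early holds: the four forming and breaking bonds have made 33% of their change in bond order at the transition state, on average: by that measure (under 40% early, over 60% late) it is early; where it lies on the way, in per cent of the stretch, is another measure.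

The height of that saddle point is the next thing to note. The calculation finds a 28.8 kcal/mol barrier at ωB97M-V/def2-TZVP//B3LYP-D3(BJ)/def2-SVP in the gas phase, in electronic energy, above the complex of the two partners. Beside it stands a 23.1 kcal/mol barrier at B3LYP-D3(BJ)/def2-SVP in the gas phase, in electronic energy, above the complex of the two partners. The blind forecast of 17.0 kcal/mol for the barrier in electronic energy above the complex of the two partners at B3LYP-D3(BJ)/def2-SVP in the gas phase proved 6.1 kcal/mol too low.

The next bonds to look at are O9-H9 and H9-O4: at 77% of the stretch of the path in which the bonds change, the electronic energy at B3LYP-D3(BJ)/def2-SVP in the gas phase is 19.1 kcal/mol above the complex of the two partners, with S1-O9 at 1.80 Å (bond order 0.78), H9-O4 at 1.46 Å (0.27), O9-H9 at 1.09 Å (0.59), O9-O7 at 2.12 Å (0.19). From the point at 77% of that stretch the energy has 46.7 kcal/mol yet to fall to the minimum at the product end of the path. The calculation gives a -27.6 kcal/mol reaction energy at B3LYP-D3(BJ)/def2-SVP in the gas phase, in electronic energy, between the minima at the two ends of the path.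

Do the bonds change together or one after the other? Along the path O9-H9 lags behind S1-O9. The blind forecast that H9-O4 would change before O9-H9 along the path does not hold: along the path H9-O4 and O9-H9 change together. The forecast that the path would run in two stages does not hold: the path has a single stage. Oxidised sulfur needs a larger basis than def2-SVP. On the same geometries the more reliable ωB97M-V/def2-TZVP gives this step a reaction energy of -38.1 kcal/mol.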